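I start with what is drawn. The amino member is `C=[C:4]([C:3](N)=O)/[C:9](N)=[N:6]/C` and the methyl member is `C=[C:4]([C:3](C)=O)/[C:9](N)=[N:6]/C`. C3 is a carbonyl carbon. It is bonded to C4, to its oxygen, and to the one group that varies: an amino group in one case, a methyl group in the other. C4 also carries a terminal methylene and C9. C9 bears an amino group and is doubly bonded to N6, which carries a methyl group.

What has to happen? The amino case as a whole is `C=[C:4]([C:3](N)=O)/[C:9](N)=[N:6]/C>>C=[C:4]=[C:9](N)[N:6](C)[C:3](N)=O`. C3-N6 forms. C3-C4 breaks. The reacting atoms C3, C4, C9 and N6 make a ring of four atoms at the transition state. The varied group sits directly on C3, the atom that takes part in both of these bonds. I commit to that: the change is on a reacting atom, not beside one.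

Now the expectation from the structures alone. The forecaster reasoned that the decisive point would be how willingly C3 accepts the lone pair of N6. It reasoned that the lone pair of the amino group would be shared with the carbonyl and would make C3 a poorer target for N6. The forecaster argued that this sharing should also be partly given up as C3 goes tetrahedral. An acetyl carbon, the forecaster thought, would take the incoming nitrogen more readily. The forecaster expected the methyl member to have the lower barrier, by a moderate margin.

Before any energy, the convention: what follows is electronic energy at ωB97M-V/def2-TZVP on geometries from B3LYP-D3(BJ)/def2-SVP in the gas phase wherever nothing else is named, with each barrier counted from the minimum at the reactant end of the path. On the direction, the blind forecast that the methyl member would have the lower barrier holds: the barrier in electronic energy above the minimum at the reactant end of the path at ωB97M-V/def2-TZVP//B3LYP-D3(BJ)/def2-SVP in the gas phase for the amino member, 59.0 kcal/mol, is higher than that for the methyl member, 45.1 kcal/mol. As for the size of the difference, the blind forecast of 3.0 kcal/mol for the gap by which the methyl member would lie below the other, both barriers taken in electronic energy above the minimum at the reactant end of the path at ωB97M-V/def2-TZVP//B3LYP-D3(BJ)/def2-SVP in the gas phase, came out 10.9 kcal/mol too small. From one member to the other, the barrier in electronic energy above the minimum at the reactant end of the path at ωB97M-V/def2-TZVP//B3LYP-D3(BJ)/def2-SVP in the gas phase of the amino member lies 13.9 kcal/mol above that of the methyl member.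

Next I look at the two transition states. For that I need a yardstick: bond orders are Wiberg bond orders in the IAO basis, at B3LYP-D3(BJ)/def2-SVP. I take C3-N6 and C3-C4 as a pair, both being bonds of the substituted carbon. The calculation finds that the two members are about the same in the mean share of their change in bond order that the two forming and breaking bonds have made, the share of its change in bond order that C3-N6 has made, the share of its change in bond order that C3-C4 has made and the synchronicity, all at the transition state. On position along the path, the transition state is late in both members.

Where does each step end? In the computed end points, the reaction energy in electronic energy between the minima at the two ends of the path at ωB97M-V/def2-TZVP//B3LYP-D3(BJ)/def2-SVP in the gas phase for the amino member, 23.4 kcal/mol, is higher than that for the methyl member, 14.1 kcal/mol.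

One more check, at the level of the geometries themselves. The amino case comes to a barrier for the amino member of 59.1 kcal/mol in electronic energy above the minimum at the reactant end of the path at B3LYP-D3(BJ)/def2-SVP in the gas phase. Its partner shows a barrier for the methyl member of 42.2 kcal/mol in electronic energy above the minimum at the reactant end of the path at B3LYP-D3(BJ)/def2-SVP in the gas phase.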